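`Brc1ccc([C:7]#[CH:1])cc1.C[B:5](C)[Cl:3]`

Student: Which bonds change in this step, and what sits at the atoms that take part?

Tutor: Start with the groups at the reacting atoms. C7 carries a benzene ring with a bromine atom para to the alkyne, C1 is the alkyne's end carbon and carries one hydrogen, and B5 carries two methyl groups beside Cl3. The step as drawn is `Brc1ccc([C:7]#[CH:1])cc1.C[B:5](C)[Cl:3]>>C[B:5](C)/[CH:1]=[C:7](/c1ccc(Br)cc1)[Cl:3]`. The step drawn here, read from left to right, is a haloboration of an alkyne, boron and the halogen adding to one side over four centres. The left side holds two molecules: a terminal alkyne with its aryl ring, and a chloroborane. The right side holds one molecule, an alkene with a boron substituent at one end and a chlorine atom at the other. Two bonds are new on the product side, C1-B5 and C7-Cl3. One bond is gone: B5-Cl3 breaks. The C1-C7 bond, drawn triple on the left, is drawn double on the right. The drawing places B5 and Cl3 cis across that double bond, with the aryl ring trans to B5. No atom in the drawing carries a formal charge.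

Throughout this class two molecules become one; the level is B3LYP-D3(BJ)/def2-SVP in the gas phase, for geometries and harmonic frequencies too; for both reaction energies the reactant side's energy is taken off the product side's: a difference between the separate, relaxed molecules of the two sides. For this step the calculation gives a reaction energy of -14.7 kcal/mol in electronic energy and of -12.1 kcal/mol with zero-point energy: its correction is +2.6 kcal/mol. Zero-point energy is what vibrations hold even at absolute zero; where two molecules join, part of their translation and rotation turns into new vibrations, which add to the product side's zero-point energy. Over all 22,029 computed steps in which two molecules become one, whatever their class, none larger than 28 non-hydrogen atoms, the middle one of the corrections is +4.5 kcal/mol; four in five stay between +3.4 kcal/mol and +5.6 kcal/mol; a step of an unknown class can go by this: add 4.5 kcal/mol to its electronic reaction energy, give or take 1.1 kcal/mol. That margin comes from the classes counted, most of them cycloadditions, and holds less often outside them. For the 62 steps counted in this class alone the correction has a median of +2.7 kcal/mol and spans +2.4 kcal/mol to +3.1 kcal/mol in four cases of five; this step lies inside that range. The finer rule puts the reaction energy with zero-point energy of a further step of the class at its electronic reaction energy plus 2.7 kcal/mol, margin 0.4 kcal/mol, as far as that range reaches from the median; neither margin says how accurate a reaction energy is at this level: each measures the spread of the correction. On this step, by the count of molecules alone, -14.7 kcal/mol plus 4.5 kcal/mol gives -10.2 kcal/mol, 1.9 kcal/mol from the computed -12.1 kcal/mol: outside the count's margin of 1.1 kcal/mol. The class's rule on this step: -14.7 kcal/mol plus 2.7 kcal/mol gives -12.0 kcal/mol, 0.1 kcal/mol from the computed -12.1 kcal/mol, inside the class's margin of 0.4 kcal/mol; of the two the class's rule lands nearer.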